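`[BH3-:3][NH3+:9].CC(C)[N:4]=[C:1](C)C`

The bonds to make are H9-N4 and H3-C1, the bonds to break H9-N9 and B3-H3, all four read from the reaction as drawn: `[BH3-:3][NH3+:9].CC(C)[N:4]=[C:1](C)C>>[BH2:3][NH2:9].CC(C)[NH:4][CH:1](C)C`. The step drawn here, read from left to right, is a transfer of two hydrogens from an amine borane to an imine. The amine borane joins B3, which carries three hydrogens and a formal negative charge, to N9, which carries three hydrogens and a formal positive charge. In the imine, C1 bears two methyl groups and a double bond to N4, and N4 bears an isopropyl group. H9 passes from N9 to N4, H3 passes from B3 to C1, and C1-N4 drops to a single bond. New in the products are an amine in which N4 bears the former H9 and two isopropyl groups, with the former H3 on C1, and a B3 and N9 that bear two hydrogens each and are drawn neutral. Counted from the separated molecules: electronic energies, gas phase, geometries from B3LYP-D3(BJ)/def2-SVP throughout. This step's barrier reads 10.4 kcal/mol at M06-2X/def2-TZVP and 11.8 kcal/mol at ωB97M-V/def2-TZVP, a move by +1.4 kcal/mol. That move has a median of +1.6 kcal/mol in its class (73 steps computed alike) and runs from +1.0 kcal/mol to +2.2 kcal/mol in eight of ten: this step lies inside that span. An estimate for a next step of the class computed alike: its barrier at M06-2X/def2-TZVP and the class's median on top, 0.6 kcal/mol either way, for the barrier at ωB97M-V/def2-TZVP; eight of ten or more of the counted steps bear that out. This step's own barriers, 10.4 kcal/mol at M06-2X/def2-TZVP and 11.8 kcal/mol at ωB97M-V/def2-TZVP, differ by 1.4 kcal/mol; adding the median gives 12.0 kcal/mol and leaves 0.2 kcal/mol: within the allowance. This step is itself among the 73 steps counted.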